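We begin with the ring in which the bonds change, and the step that holds it goes on the board: `N#CC[N:9]=[N+:8]=[N-:5].CC(C)(C)O[C:2](C)=[CH2:3]>>CC(C)(C)O[C@@:2]1(C)[N:9](CC#N)[N:8]=[N:5][CH2:3]1`. Let us walk round that ring. N9 carries a methylene that holds the cyano group, and N9 is joined to N8, which is joined to the terminal N5. In the other molecule, C2 bears the tert-butoxy oxygen and a methyl group, and C3 is the methylene end of the double bond. Two bonds form: N9-C2 forms, and N5-C3 forms. At the saddle point, these reacting atoms make a ring of five atoms. C2-C3 drops to a single bond. N9-N8 drops to a single bond too. As drawn, from left to right, this step is a 1,3-dipolar cycloaddition of an azide to an alkene.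

Now the energies. Our structures, the saddle point and the minima on both sides, are optimised at B3LYP-D3(BJ)/def2-SVP. On those same structures we also have single points at two other levels. How high is the barrier at the geometry's own level? What does each of the other two levels do to that barrier? And how large is the reaction energy at each of the three? We leave these questions on the board and take them in turn.

Here the level is B3LYP-D3(BJ)/def2-SVP in the gas phase, energies are told in electronic energy and a barrier is measured from the separated molecules, save where something else is named. We start with the shifts, taking the level that keeps the basis set of the geometry's level, and then the one that replaces it. For the first single point in the calculation, set against B3LYP-D3(BJ)/def2-SVP, B3LYP/def2-SVP//B3LYP-D3(BJ)/def2-SVP raises the barrier, counted from the separated molecules, by 9.1 kcal/mol; both barriers are in electronic energy in the gas phase. For the second single point, set against B3LYP-D3(BJ)/def2-SVP, ωB97X-D/def2-TZVP//B3LYP-D3(BJ)/def2-SVP raises the barrier, counted from the separated molecules, by 9.4 kcal/mol; both barriers are in electronic energy in the gas phase.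

With the shifts written up, we turn to the barriers themselves, in the same order, starting from the geometry's own level. One set of structures, the saddle point and the minima on both sides as optimised at B3LYP-D3(BJ)/def2-SVP, gives a barrier in electronic energy above the separated molecules in the gas phase of 8.6 kcal/mol at B3LYP-D3(BJ)/def2-SVP, 17.7 kcal/mol at B3LYP/def2-SVP and 18.0 kcal/mol at ωB97X-D/def2-TZVP.

That leaves the other end of the path, the product against the separated reactants. The calculation gives a reaction energy of -29.7 kcal/mol at B3LYP-D3(BJ)/def2-SVP in the gas phase, in electronic energy, between the separate, relaxed molecules of the two sides. For the first single point we write down a reaction energy of -19.6 kcal/mol at B3LYP/def2-SVP//B3LYP-D3(BJ)/def2-SVP in the gas phase, in electronic energy, between the separate, relaxed molecules of the two sides. The second single point carries a reaction energy of -28.2 kcal/mol at ωB97X-D/def2-TZVP//B3LYP-D3(BJ)/def2-SVP in the gas phase, in electronic energy, between the separate, relaxed molecules of the two sides.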